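On the board stands `COC[C@]1(C)C[C@@H:3]2[CH:9]=[CH:2][C@H:6]1[N:8]=[N:1]2>>COC[C@]1(C)C[CH:3]=[CH:9][CH:2]=[CH:6]1.[N:1]#[N:8]`, and we begin with what sits on its reacting atoms. C3 and C6 each carry one hydrogen, and each holds one end of the nitrogen bridge. C6 is bonded to the quaternary ring carbon, which bears a methyl group and a methoxymethyl group. C3 is bonded to the ring methylene. C2 and C9 are the two alkene carbons.

The step drawn here, read from left to right, is a retro-Diels-Alder loss of dinitrogen from the bridged adduct of an azine and an alkene or allene.

Reading the drawing, we see that C3-N1 and N8-C6 break and that N1-N8 ends as the triple bond of dinitrogen. In the ring, C2-C9 drops to a single bond, while C3-C9 and C6-C2 rise to double bonds.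

How high should the climb be? The forecaster reasoned that two carbon-nitrogen sigma bonds would have to weaken at the saddle point. It thought the developing triple bond and the new carbon-carbon pi bond would repay only part of that cost. The forecaster expected the groups on the quaternary carbon to be too remote to matter electronically. It also reasoned, mistakenly, that radical-like character at C3 and C6 would find no special stabilization, when in fact both carbons are allylic and the alkene can delocalize that character. For the overall step, the forecaster reasoned that the triple bond and the conjugated diene should carry the reaction downhill.

We need one convention on the board: here the level is ωB97M-V/def2-TZVP//B3LYP-D3(BJ)/def2-SVP in the gas phase, energies are told in electronic energy and a barrier is measured from the reactant at its lowest located minimum, save where something else is named. For the saddle point, the calculation gives a barrier of 10.4 kcal/mol in electronic energy above the reactant at its lowest located minimum at ωB97M-V/def2-TZVP//B3LYP-D3(BJ)/def2-SVP in the gas phase. The blind forecast of 33.0 kcal/mol for the barrier in electronic energy above the reactant at its lowest located minimum at ωB97M-V/def2-TZVP//B3LYP-D3(BJ)/def2-SVP in the gas phase turned out 22.6 kcal/mol too high.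

Now we walk through the kinds of energy, one at a time. Adding the zero-point term, we write a barrier of 8.6 kcal/mol in electronic energy with zero-point energy above the reactant at its lowest located minimum at ωB97M-V/def2-TZVP//B3LYP-D3(BJ)/def2-SVP in the gas phase. The enthalpy of activation is the heat content of the saddle point minus that of the reactant, with zero-point and thermal energy included on both sides. For that quantity we have a barrier of 8.8 kcal/mol in enthalpy above the reactant at its lowest located minimum at ωB97M-V/def2-TZVP//B3LYP-D3(BJ)/def2-SVP in the gas phase. Moving on to the harmonic treatment, we come to a barrier of 8.5 kcal/mol in free energy (harmonic, 1 atm) above the reactant at its lowest located minimum at ωB97M-V/def2-TZVP//B3LYP-D3(BJ)/def2-SVP in the gas phase. Changing the standard state, we find a barrier of 8.5 kcal/mol in free energy (harmonic, 1 M) above the reactant at its lowest located minimum at ωB97M-V/def2-TZVP//B3LYP-D3(BJ)/def2-SVP in the gas phase. Treating the low modes after Grimme, we get a barrier of 8.4 kcal/mol in free energy (low modes after Grimme, 1 atm) above the reactant at its lowest located minimum at ωB97M-V/def2-TZVP//B3LYP-D3(BJ)/def2-SVP in the gas phase. With both changes in place, the entry on the board is a barrier of 8.4 kcal/mol in free energy (low modes after Grimme, 1 M) above the reactant at its lowest located minimum at ωB97M-V/def2-TZVP//B3LYP-D3(BJ)/def2-SVP in the gas phase.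

Where does the step lead? The path has a -40.5 kcal/mol reaction energy in electronic energy between the minima at the two ends of the path at ωB97M-V/def2-TZVP//B3LYP-D3(BJ)/def2-SVP in the gas phase. The geometry level has a -38.0 kcal/mol reaction energy in electronic energy between the minima at the two ends of the path at B3LYP-D3(BJ)/def2-SVP in the gas phase. The calculation gives a -38.1 kcal/mol reaction energy in electronic energy between the separate, relaxed molecules of the two sides at ωB97M-V/def2-TZVP//B3LYP-D3(BJ)/def2-SVP in the gas phase. The blind forecast of -46.0 kcal/mol for the reaction energy in electronic energy between the separate, relaxed molecules of the two sides at ωB97M-V/def2-TZVP//B3LYP-D3(BJ)/def2-SVP in the gas phase turned out 7.9 kcal/mol too low.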